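The bonds that have to be made and broken carry their atom labels in `C1C[C:8](=[O+:1][O-:6])C1.CC(=O)C(C)(C)[SH:9]>>CC(=O)C(C)(C)[S:9][C:8]1([O:1][OH:6])CCC1`: C8-S9 and O6-H9 form, and S9-H9 breaks. The step drawn here, read from left to right, is an addition of the S-H bond of a single thiol molecule across a carbonyl oxide, computed in the gas phase. The left side holds two molecules. One is the carbonyl oxide, built on a four-membered carbon ring of which C8 is a member. The two ring atoms attached to C8 are methylene groups, and C8 carries no hydrogen. A double bond joins C8 to O1, which bears the formal positive charge, and the terminal oxygen O6 bears the formal negative charge. The other molecule is a thiol that also contains a ketone group: S9, with H9 as its hydrogen, stands on a quaternary carbon bearing two methyl groups and an acetyl group. The right side holds one molecule, which is a sulfide and a hydroperoxide at once. C8-O1 drops to a single bond, and C8 is a saturated ring carbon bearing both S9 and O1. S9 has lost its hydrogen and is a sulfide sulfur bridging C8 and the quaternary carbon. The former H9 stands on O6, which makes O1 and O6 the two oxygens of a hydroperoxy group. The product carries no formal charge on any atom. The level is B3LYP-D3(BJ)/def2-SVP in the gas phase, for geometries and harmonic frequencies too; the class is one in which two molecules become one; both reaction energies are differences between the separate, relaxed molecules of the two sides, product side less reactant side; free energies are for ideal gases at 298.15 K, each species at 1 atm; the entropy term of a correction is minus that temperature times the change of entropy, so a loss of entropy gives it a plus sign. For this step the calculation gives a reaction energy of -49.6 kcal/mol in electronic energy and of -30.2 kcal/mol in free energy: its correction is +19.4 kcal/mol. +15.1 kcal/mol is the entropy term by itself: two freely moving molecules have become one, which trades translation and rotation for vibration; zero-point energy and thermal enthalpy make up the other +4.3 kcal/mol of the correction. Taking every class together, over 30,148 computed steps in which two molecules become one, none larger than 28 non-hydrogen atoms, the corrections centre on a median of +18.1 kcal/mol, with four in five between +16.0 kcal/mol and +19.8 kcal/mol; without a class to go by, the rule by the count of molecules gives the estimate: the electronic reaction energy plus 18.1 kcal/mol, with a margin of 2.1 kcal/mol. The margin is too narrow for some kinds of joining, though, whose correction is only about 15 kcal/mol. Within the class, over 92 counted steps, the correction has its median at +17.8 kcal/mol; +17.0 kcal/mol to +19.1 kcal/mol holds four of five; the step told here stands over that range. For a further step of the class: add 17.8 kcal/mol to its electronic reaction energy to obtain the one in free energy; margin 1.3 kcal/mol, that range's farthest reach from its median, which covers at least four in five of the counted steps; neither margin says how accurate a reaction energy is at this level: each measures the spread of the correction. The rule by the count of molecules, worked on this step, gives -31.5 kcal/mol where the calculation has -30.2 kcal/mol: 1.3 kcal/mol apart, inside that rule's margin of 2.1 kcal/mol. By the class's median, -49.6 kcal/mol plus 17.8 kcal/mol, the estimate for this step is -31.8 kcal/mol: a gap of 1.6 kcal/mol to the computed -30.2 kcal/mol, outside the class's margin of 1.3 kcal/mol; the nearer estimate is the one by the count of molecules.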